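Bonds to make, bonds to break: what does `C/[N:1]=[CH:4]/[O:7][c:6]1ccc(F)cn1>>C[N:1]([CH:4]=[O:7])[c:6]1ccc(F)cn1` ask of C6, N1, O7 and C4? As drawn, from left to right, this step is a Chapman rearrangement.

You make one new bond, C6-N1, and you break one, C6-O7. Two further bonds change in the chain between these atoms: O7-C4 rises to a double bond, and C4-N1 drops to a single bond.

What does the reactant look like, then? Start at N1. It carries a methyl group and a double bond to C4. C4 carries one hydrogen and a single bond to O7, and O7 links this chain to C6. Now look at C6. It is a carbon of a pyridine ring, a six-membered ring, and it is bonded directly to the ring nitrogen. What else is on that ring? You find one fluorine, on the ring carbon para to C6, and a hydrogen on each of the other three ring carbons.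

Which part changes its point of attachment? The pyridine ring does: it is attached through C6 to O7 in the reactant and through C6 to N1 in the product. Is a second molecule involved? No: the same atoms stand on both sides of the arrow, so reactant and product are isomers.

What is new in the product? N1 now bears three carbons: the methyl carbon, C4 and C6. C4 has become a formyl carbon, bearing its hydrogen and a double bond to O7.

On geometries from B3LYP-D3(BJ)/def2-SVP throughout: electronic energies in the gas phase, with barriers from the reactant at its lowest located minimum. At M06-2X/def2-TZVP this step's barrier is 44.2 kcal/mol, at ωB97M-V/def2-TZVP 41.0 kcal/mol: a move by -3.2 kcal/mol. Of its class 102 steps are computed alike: for them that move has a median of -3.0 kcal/mol, and eight of ten lie between -3.7 kcal/mol and -2.7 kcal/mol: this step lies inside that span. In eight of ten or more of these steps the class's median, added to the barrier at M06-2X/def2-TZVP, gave the barrier at ωB97M-V/def2-TZVP to within 0.7 kcal/mol: on a next step of the class computed alike allow for that much. Tried on this step: 41.2 kcal/mol expected, 41.0 kcal/mol found at ωB97M-V/def2-TZVP: off by 0.2 kcal/mol, inside the allowance.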